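The forecaster could see the two drawn structures, the list of bonds that change, the level of theory and the medium; no length, bond order, charge or energy of the calculation was available to it. The reactant `C[C:1](C)=[C:2](C)C[CH2:7][C:5](N)=O` is an open chain. A tetrasubstituted alkene, C1 and C2, is linked through two methylene groups to a primary amide, and the methylene carbon C7 is bonded to the amide carbon C5. In the product `C[C:1](C)([C:5](N)=O)[C:2]1(C)C[CH2:7]1` the amide carbon stands on C1, and C7 belongs to a three-membered ring that includes C2. Read off the drawings, C7-C2 forms, C5-C1 forms and C7-C5 breaks, while C2-C1 drops to a single bond. No acid, base or catalyst is drawn.

The forecaster reasoned that the step should therefore be a purely thermal shift of the amide carbon across the double bond. It thought that such a shift of a carbon group would be electronically unfavourable. The transition state was expected to have radical character on C1, C2 and C5, with stretched partial bonds. The forecaster concluded that the barrier should belong to the range of homolytic rearrangements and not to that of ordinary pericyclic steps. The methyl groups on C1 and C2 were expected to stabilise the developing radical character, and the forecaster thought that the amide carbonyl would take up spin as C7-C5 stretches. In the forecaster's view these effects would reduce the barrier somewhat. The forecaster argued that the exchange of a pi bond for a small ring should push the saddle point past the midpoint, but it expected the radical character to keep C7-C2 and C7-C5 extended to a like degree. The position of the transition state was guessed from these two opposing considerations.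

At the saddle point the reacting atoms C1, C2, C7 and C5 form a ring of four atoms. The optimised structure has C7-C2 at 1.98 Å at the transition state, set against C7-C2 at 1.51 Å at the product end of the path. The blind forecast of 2.20 Å for C7-C2 at the transition state is 0.22 Å longer than the calculated value. The bond that is given up starts with C7-C5 at 1.52 Å at the reactant end of the path, and the saddle point shows C7-C5 at 1.87 Å at the transition state. For this second distance, the forecast of 2.15 Å for C7-C5 is 0.28 Å longer than the calculated value. The remaining contact of the ring is found as C5-C1 at 1.67 Å.

How far has each bond come? Here by bond order is meant the Wiberg bond order in the IAO basis, by charge the IAO charge, at B3LYP-D3(BJ)/def2-SVP. In these terms C5-C1 stands at 79% of its change in bond order at the transition state, whereas C7-C5 stands at 39% of its change in bond order and C7-C2 stands at 29% of its change in bond order. Along the path C5-C1 changes before C7-C2, and the path runs in one stage. Over the whole set, on average the three forming and breaking bonds stand at 49% of their change in bond order at the transition state. On where the saddle point lies along the path: the blind forecast that the transition state would be central holds: the saddle point is central.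

The height of this saddle point is the remaining question. For the energies, the level is M06-2X/def2-TZVP//B3LYP-D3(BJ)/def2-SVP in the gas phase and the energies are given in electronic energy, unless something else is named; a barrier is counted from the minimum at the reactant end of the path. The climb from the open chain comes out as a barrier of 84.4 kcal/mol in electronic energy above the minimum at the reactant end of the path at M06-2X/def2-TZVP//B3LYP-D3(BJ)/def2-SVP in the gas phase. The blind forecast of 65.0 kcal/mol for the barrier in electronic energy above the minimum at the reactant end of the path at M06-2X/def2-TZVP//B3LYP-D3(BJ)/def2-SVP in the gas phase lies 19.4 kcal/mol under the calculated value.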